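What could the forecaster see? Two drawn molecules, the list of bonds that change, and the question. What was hidden? Every energy and every length of the calculation. I start from the same place.

I read the structures. Partner A is `C=[CH:5]C`, which bears C5 and H5, and partner B is `[NH:1]=[C:8](N)N`, which bears N1 and C8. The whole step is `N[C:8](N)=[NH:1].C=[CH:5]C>>C=[C:5](C)[C:8](N)(N)[NH2:1]`. C5 is the alkene carbon that carries the methyl group, and H5 sits directly on it. C8 carries two amino groups and is doubly bonded to N1. In the product `C=[C:5](C)[C:8](N)(N)[NH2:1]` the alkene is still there, and C8 has three nitrogen neighbours and one carbon neighbour. I list the changes. C5-H5 breaks. C5-C8 forms. H5-N1 forms. C8-N1 drops to a single bond. The reacting atoms are C5, H5, N1 and C8, so they close a ring of four atoms.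

Now the forecast. The forecaster reasoned that a hydrogen on the alkene carbon itself, and not on an allylic carbon, would leave no six-electron cycle open. It pictured a small four-membered ring with a hydrogen bridging two heavy atoms at an acute angle. Poor overlap in that ring should make the barrier very high, the forecaster argued. The forecaster thought the two amino groups would make C8 reluctant to accept a new carbon-carbon bond. It reasoned that the delocalisation in partner B would be given up in the product. The forecaster judged the vinylic bond to hydrogen to be strong, and it expected no help from the methyl-bearing carbon. The step should therefore pay back almost nothing, the forecaster concluded, and the transition state should be late. It expected C5-H5 to be stretched there and H5 to be moving toward N1 while still bridging.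

I turn to the geometry of the saddle point and take the breaking bond. It starts from C5-H5 at 1.10 Å at the reactant end of the path. The optimised structure then has C5-H5 at 2.00 Å at the transition state. On this length, the forecast of 1.42 Å for C5-H5 came out 0.58 Å too short.

Next the bond that receives the hydrogen. I find H5-N1 at 1.06 Å, and the path ends with H5-N1 at 1.02 Å at the product end of the path. The blind forecast of 1.30 Å for H5-N1 at the transition state came out 0.24 Å too long.

What about the carbon-carbon contact? The saddle point shows C5-C8 at 2.64 Å.

How high is the climb? One convention before any energy: unless something else is named, an energy here is an electronic energy at ωB97M-V/def2-TZVP on geometries from B3LYP-D3(BJ)/def2-SVP in the gas phase, and a barrier is counted from the complex of the two partners. I split the cost between the partners. Bending the alkene partner takes 95.8 kcal/mol of electronic energy to distort partner A into its transition-state shape at B3LYP-D3(BJ)/def2-SVP in the gas phase. The other fragment needs 9.8 kcal/mol of electronic energy to distort partner B into its transition-state shape at B3LYP-D3(BJ)/def2-SVP in the gas phase. Against these stands an electronic interaction energy of -44.9 kcal/mol between the two distorted partners at the transition state at B3LYP-D3(BJ)/def2-SVP in the gas phase. That decomposition belongs to a barrier of 60.6 kcal/mol in electronic energy above the separated molecules at B3LYP-D3(BJ)/def2-SVP in the gas phase. The calculation then gives a barrier of 68.0 kcal/mol in electronic energy above the complex of the two partners at ωB97M-V/def2-TZVP//B3LYP-D3(BJ)/def2-SVP in the gas phase. For the height, the blind forecast of 62.0 kcal/mol for the barrier in electronic energy above the complex of the two partners at ωB97M-V/def2-TZVP//B3LYP-D3(BJ)/def2-SVP in the gas phase came out 6.0 kcal/mol too low.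

How far along is the saddle point? A word on the measures: charges are IAO charges and bond orders are Wiberg bond orders in the IAO basis, at B3LYP-D3(BJ)/def2-SVP. I go bond by bond. C5-H5 has made 86% of its change in bond order at the transition state. H5-N1 has made 79% of its change in bond order. C5-C8 has made 10% of its change in bond order. Across the set, the three forming and breaking bonds have made 58% of their change in bond order on average. As to where the saddle point lies on the path, the blind forecast that the transition state would be late does not hold: the transition state is central.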